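`C/[N:6]=[C:5](C(F)F)/[CH:1]=[CH:9]\[O:3][Si:7](C)(C)C`

Question: how high is the barrier of the step below, and what do its barrier and reaction energy come to at each of the three levels of theory on hand?

On the left, O3 carries the trimethylsilyl group and is joined to C9. C9 is double-bonded to C1, and C1 is joined to C5. C5 bears a difluoromethyl group and is double-bonded to N6, which carries a methyl group. The reaction as drawn is `C/[N:6]=[C:5](C(F)F)/[CH:1]=[CH:9]\[O:3][Si:7](C)(C)C>>C[N:6](/[C:5](C(F)F)=[CH:1]\[CH:9]=[O:3])[Si:7](C)(C)C`. The step drawn here, read from left to right, is a 1,5-shift of a silyl group from oxygen to nitrogen.

Setting the two sides against each other, N6-Si7 forms and O3-Si7 breaks. C5-C1 rises to a double bond, C9-O3 rises to a double bond, N6-C5 drops to a single bond and C1-C9 drops to a single bond.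

Two questions are open. How high is the saddle point between the two sides, and how far apart in energy do the two sides lie?

The saddle point and the minima on both sides were optimised at B3LYP-D3(BJ)/def2-SVP, and each other level is a single point on those geometries. Energies are given in electronic energy at B3LYP-D3(BJ)/def2-SVP in the gas phase, unless something else is named, and a barrier is counted from the reactant at its lowest located minimum. The step has a barrier in electronic energy above the reactant at its lowest located minimum at B3LYP-D3(BJ)/def2-SVP in the gas phase that comes to 10.3 kcal/mol. For the two sides, the calculation finds a reaction energy of 1.2 kcal/mol in electronic energy between the separate, relaxed molecules of the two sides at B3LYP-D3(BJ)/def2-SVP in the gas phase.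

Next comes B3LYP/def2-SVP. Single points there give the step a barrier in electronic energy above the reactant at its lowest located minimum at B3LYP/def2-SVP//B3LYP-D3(BJ)/def2-SVP in the gas phase that comes to 13.7 kcal/mol. The two sides come with a reaction energy of 4.9 kcal/mol in electronic energy between the separate, relaxed molecules of the two sides at B3LYP/def2-SVP//B3LYP-D3(BJ)/def2-SVP in the gas phase. Set against B3LYP-D3(BJ)/def2-SVP, B3LYP/def2-SVP//B3LYP-D3(BJ)/def2-SVP raises the barrier, counted from the reactant at its lowest located minimum, by 3.4 kcal/mol, both in electronic energy in the gas phase.

The third level, M06-2X/6-31G(d), has another functional and another basis set. The step now has a barrier in electronic energy above the reactant at its lowest located minimum at M06-2X/6-31G(d)//B3LYP-D3(BJ)/def2-SVP in the gas phase that comes to 10.9 kcal/mol. The two sides come with a reaction energy of 2.6 kcal/mol in electronic energy between the separate, relaxed molecules of the two sides at M06-2X/6-31G(d)//B3LYP-D3(BJ)/def2-SVP in the gas phase. Set against B3LYP-D3(BJ)/def2-SVP, M06-2X/6-31G(d)//B3LYP-D3(BJ)/def2-SVP moves the barrier, counted from the reactant at its lowest located minimum, by 0.6 kcal/mol, which counts as about the same, both in electronic energy in the gas phase.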